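The bonds to make and break are those of `C[C@@H:4](c1ccoc1)[OH:8].C/[CH:5]=[N:7]/C>>C[C:4](c1ccoc1)=[O:8].C[CH2:5][NH:7]C`: H4-C5 and H8-N7 form, H4-C4 and O8-H8 break. The step drawn here, read from left to right, is an uncatalysed transfer of two hydrogens from an alcohol to an imine.

Which molecule gives up the two hydrogens? The alcohol `C[C@H:4]([OH:8])c1ccoc1` does. Its carbon C4 carries four different groups: a methyl group, a furan ring, the hydroxyl oxygen O8 and the hydrogen H4. C4 is therefore a stereocentre, drawn with one configuration. O8 bears H8. The furan is a five-membered ring with one oxygen, and it joins C4 through a ring carbon that is not bonded to that ring oxygen.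

Which molecule takes them up? The imine `C/[CH:5]=[N:7]/C` does. A double bond joins C5 to N7, and the imine is drawn as the E isomer. C5 carries a methyl group and one hydrogen, while N7 carries a methyl group. Both reactants are neutral.

Where does each hydrogen go? H4 passes from carbon to carbon, from C4 to C5. H8 passes from oxygen to nitrogen, from O8 to N7.

What happens to the two heavy-atom pairs? C4-O8 rises to a double bond. C5-N7 drops to a single bond.

What is new in the products? The ketone `C[C:4](=[O:8])c1ccoc1` has a carbonyl group at C4, and the stereocentre is gone. The amine `C[CH2:5][NH:7]C` has a second hydrogen on C5, and N7 now bears a hydrogen. None of the bonds of the furan ring changes.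

Geometries from B3LYP-D3(BJ)/def2-SVP; on them electronic energies in the gas phase, barriers from the separated molecules. This step's barrier reads 16.4 kcal/mol at B3LYP-D3(BJ)/def2-SVP and 26.9 kcal/mol at ωB97M-V/def2-TZVP, a move by +10.5 kcal/mol. That move has a median of +10.7 kcal/mol in its class (62 steps computed alike) and runs from +10.3 kcal/mol to +12.0 kcal/mol in eight of ten: this step lies inside that span. Add the class's median to a barrier at B3LYP-D3(BJ)/def2-SVP: in eight of ten or more of these steps the sum lay within 1.3 kcal/mol of the barrier at ωB97M-V/def2-TZVP; on a next step of the class allow for as much. For this step too the sum came within the allowance: 27.1 kcal/mol, 0.2 kcal/mol from its barrier at ωB97M-V/def2-TZVP; with nothing added the two barriers lie 10.5 kcal/mol apart; this step is itself among the 62 steps counted.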